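`C[C:9]1=[C:8](F)[CH2:6][S:4](=O)(=O)[CH2:1]1>>C[C:9]([C:8](F)=[CH2:6])=[CH2:1].O=[S:4]=O`

`C[C:9]1=[C:8](Cl)[CH2:6][S:4](=O)(=O)[CH2:1]1>>C[C:9]([C:8](Cl)=[CH2:6])=[CH2:1].O=[S:4]=O`

The two reactions shown share their class: either one, taken from left to right as drawn, is a cheletropic loss of sulfur dioxide from a 3-sulfolene to a diene.

In both reactions the left-hand side is a single molecule, a five-membered ring of one sulfur atom and four carbon atoms, and the sulfur atom carries two oxygen atoms. The right-hand side is two molecules: sulfur dioxide, which holds S4, and an open-chain diene built on C1, C9, C8 and C6. C6-S4 and C1-S4 break in both the fluoro member and the chloro member. C6-C8 and C9-C1 each rise to a double bond, and C8-C9 drops to a single bond. The one group that is changed stands on C8: fluorine in the fluoro member, chlorine in the chloro member. C8 is an atom whose bonds change, and on the left-hand side it is a ring carbon next to C6, the carbon bonded to S4. On the right-hand side the group sits on an inner carbon of the diene, next to the methylene end C6.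

For both members the reaction energy is taken between the separate, relaxed molecules of the two sides, right-hand side less left-hand side; reaction energies are ranked with their signs, the more negative being the lower, and not ranked at 1.0 kcal/mol or less apart; in the solvent model no structure is relaxed again: reactants and products stand as optimised in the gas phase; only the medium changes; the reaction energies stay electronic and at B3LYP-D3(BJ)/def2-SVP. The fluoro member has a reaction energy of 5.1 kcal/mol in the gas phase, the chloro member one of 8.5 kcal/mol; the difference comes to 3.4 kcal/mol, and the lower value belongs to the fluoro member. In a conductor-like polarizable continuum model of toluene the fluoro member shows a reaction energy of 6.8 kcal/mol, the chloro member one of 10.3 kcal/mol: the fluoro member is lower in reaction energy by 3.5 kcal/mol. Subtracting the fluoro member's reaction energy from the chloro member's gives the energy of a formal exchange: the chloro member's reaction forwards, the fluoro member's backwards. Between the gas phase and the conductor-like model of toluene the shifts in reaction energy are +1.7 kcal/mol for the fluoro member, +1.8 kcal/mol for the chloro member; with its sign, the difference is +3.4 kcal/mol before and +3.5 kcal/mol after the change, 0.1 kcal/mol apart. From 285 reactions of this class 365 pairs were formed and counted: signs aside, the median is 1.7 kcal/mol for a reaction energy's shift and 0.2 kcal/mol for a difference's change, and 0.5 kcal/mol bounds the change in eight pairs out of ten; a lower member can be named in the gas phase in 269 pairs: in the conductor-like model of toluene the same member is lower in 262, the other in none, and the call is too close in 7; this pair was itself counted. If the pair is a new one of this class, take the difference as it stands in the gas phase and use that value in the conductor-like model of toluene: eight pairs out of ten stay within 0.5 kcal/mol; in 262 of the 269 ranked pairs the lower member stays the same; for a single reaction energy the median shift is 1.7 kcal/mol, two times the difference's 0.2 kcal/mol or more; agreement between the two settings is counted; the accuracy of the continuum model is a separate matter. Held against that rule, this pair's difference changes by 0.1 kcal/mol, within the rule's 0.5 kcal/mol; the fluoro member stays the lower member, in the gas phase and in the conductor-like model of toluene.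

How often such an estimate holds was counted on some computed cases of the class; for further cases it may hold less often.

B3LYP-D3(BJ)/def2-SVP puts the gas-phase reaction energies too low: on the same geometries ωB97M-V/def2-TZVP gives +15.1 kcal/mol for the fluoro member and +18.1 kcal/mol for the chloro member.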